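`C[C:2](=[CH:6]/N)/[CH:5]=[C:7](\C)O`

Question: for the step below, what barrier do two kinds of calculation give on one set of geometries, where does the difference between them stand among the steps of its class, and what allowance does that give a next step? The reaction as drawn, with methyl groups on C2 and C7, a hydroxyl group on C7 and an amino group on C6, is `C[C:2](=[CH:6]/N)/[CH:5]=[C:7](\C)O>>C[C:2]12[CH:6](N)[CH:5]1[C:7]2(C)O`. What changes in this step is this: two carbon-carbon bonds form and two carbon-carbon double bonds become single bonds; the class of this step holds steps that start from one molecule, taken from a public data set and computed anew, that share one pattern of such changes with it. The class takes in which changing bonds share an atom and leaves out all else in a structure; in size the members go up to 9 non-hydrogen atoms. The reactant is an open-chain diene: C6 and C2 share one double bond, C5 and C7 share the other, and a single bond joins C2 to C5. C6 and C7 are its two ends, C2 and C5 its inner carbons. C5 and C6 carry one hydrogen each; C2 and C7 carry none. Each end carbon bonds across the chain to the inner carbon that is not its neighbour: C7-C2 forms and C5-C6 forms. In the same step C7-C5 drops to a single bond and C2-C6 drops to a single bond. At the saddle point the reacting atoms form a ring of four atoms. The product holds two new three-membered rings, one of C2, C5 and C6 and one of C2, C5 and C7, which share C2 and C5. C2 and C5 now bear three ring bonds each, C6 and C7 two each. Barriers from the minimum at the reactant end of the path, in electronic energy, in the gas phase, on geometries optimised at B3LYP-D3(BJ)/def2-SVP. This step's barrier is 72.6 kcal/mol at M06-2X/def2-TZVP and 70.8 kcal/mol at ωB97M-V/def2-TZVP: it moves by -1.8 kcal/mol. Its class, 53 steps computed alike, has a median of -0.8 kcal/mol for that change, with eight of ten from -2.1 kcal/mol to +1.3 kcal/mol: this step lies inside that span. A median move of -0.8 kcal/mol is less than the scatter around it: the allowance counts for more than the median; take the barrier at M06-2X/def2-TZVP of a next step computed alike and add the median of its class; the barrier at ωB97M-V/def2-TZVP should lie within 2.1 kcal/mol of that: it held in eight of ten or more of these steps. Taken as it is, this step's barrier at M06-2X/def2-TZVP misses the one at ωB97M-V/def2-TZVP by 1.8 kcal/mol; with the median added the sum reads 71.8 kcal/mol and misses by 1.0 kcal/mol: within the allowance. This step is one of the 53 steps counted.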